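`CCC(=O)/[C:7]([CH:8]=[CH2:11])=[CH:3]/[CH:1]=[CH:5]\[CH3:10]>>CCC(=O)[C:7](=[CH:8]/[CH3:11])/[CH:3]=[CH:1]\[CH:5]=[CH2:10]`

`CC(C)(C)O/[C:7]([CH:8]=[CH2:11])=[CH:3]/[CH:1]=[CH:5]\[CH3:10]>>CC(C)(C)O[C:7](=[CH:8]/[CH3:11])/[CH:3]=[CH:1]\[CH:5]=[CH2:10]`

One class holds both reactions shown: taken from left to right as drawn, either one is a [1,7]-sigmatropic hydrogen shift.

Same in both: a chain of seven carbons, in the order C10, C5, C1, C3, C7, C8, C11, drawn as an open triene on each side of the arrow. On the left-hand side of the propanoyl member and of the tert-butoxy member alike, C10 is a methyl end carrying H10 and C11 is a methylene end. On the right-hand side the two ends have swapped roles: C11 is the methyl end, now carrying the former H10, and C10 is the methylene end. The right-hand side has the new bond H10-C11, and H10-C10 is gone. C10-C5, C1-C3 and C7-C8 each rise to a double bond; C5-C1, C3-C7 and C8-C11 each drop to a single bond. The one group that is changed is the substituent on C7: the propanoyl member carries a propanoyl group, joined through its carbonyl carbon, and the tert-butoxy member carries a tert-butoxy group, joined through its oxygen. On both sides that group sits directly on C7, an atom whose bonds to C3 and C8 change, two bonds from C11 and four from C10.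

A difference of 1.0 kcal/mol or less is too close to call; above that, the lower reaction energy is the more negative or less positive one; only the medium changes; the reaction energies stay electronic and at B3LYP-D3(BJ)/def2-SVP; the same structures, those optimised in the gas phase, are used in both media; one definition serves both members: right-hand side less left-hand side, taken between the reactant and the product, each at its lowest located minimum.

The reaction energies in the gas phase are -1.5 kcal/mol (the propanoyl member) and 0.9 kcal/mol (the tert-butoxy member), so that the propanoyl member lies 2.4 kcal/mol lower.

For the reaction energy in a conductor-like polarizable continuum model of toluene the calculation returns -1.3 kcal/mol for the propanoyl member and 1.2 kcal/mol for the tert-butoxy member: a difference of 2.5 kcal/mol, and the propanoyl member lies lower.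

The difference, the tert-butoxy member's reaction energy less the propanoyl member's, is itself a reaction energy: that of a formal exchange, the tert-butoxy member's reaction run forwards and the propanoyl member's run backwards.

On going from the gas phase to the conductor-like model of toluene the reaction energy of the propanoyl member shifts by +0.2 kcal/mol, the one of the tert-butoxy member by +0.3 kcal/mol: the difference goes from +2.4 kcal/mol to +2.5 kcal/mol, a change of 0.1 kcal/mol.

For 140 pairs from 63 reactions of the class, this change of medium shifts a reaction energy by 0.1 kcal/mol and the difference within a pair by 0.1 kcal/mol, median sizes; in eight pairs out of ten the difference changes by at most 0.3 kcal/mol; a lower member can be named in the gas phase in 90 pairs: in the conductor-like model of toluene the same member is lower in 88, the other in none, and the call is too close in 2; this pair is part of that count.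

Looking ahead to the next pair of this class, take the difference in the conductor-like model of toluene to be its value in the gas phase: within 0.3 kcal/mol of that value eight times out of ten; in 88 of the 90 ranked pairs the lower member stays the same; for a single reaction energy the median shift, 0.1 kcal/mol, is not above the 0.1 kcal/mol by which a difference changes; the accuracy of the continuum model is not what these counts test.

Held against that rule, this pair's difference changes by 0.1 kcal/mol, within the rule's 0.3 kcal/mol; in the gas phase as in the conductor-like model of toluene, the lower reaction energy belongs to the propanoyl member.

How often such an estimate holds was counted on some computed cases of the class; for further cases it may hold less often.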